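The question: for the step `FC(F)(F)O/[CH:4]=[CH:5]/[CH2:2][B:1](Cl)Cl>>FC(F)(F)O[C@@H:4]([CH:5]=[CH2:2])[B:1](Cl)Cl`, how high is the barrier, how long are the two bonds to boron at the transition state, and what is the look of that transition state?

The forecaster could see the structures, the bonds that change, the level, the medium and the question itself, and it could see no number of the calculation. The step drawn here, read from left to right, is a 1,3-borotropic shift of an allylboron compound. In the reactant B1 carries two chlorines and is bonded to the methylene carbon C2, C5 and C4 share the double bond, and C4 bears the trifluoromethoxy group through oxygen. In the product B1 is bonded to C4, which still bears that group, and the double bond lies between C5 and a terminal methylene at C2. So B1-C4 forms, B1-C2 breaks, C5-C4 drops to a single bond and C2-C5 rises to a double bond.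

The forecaster pictured a compact cyclic arrangement with the empty p orbital of boron reaching both C2 and C4. The forecaster reasoned that lone pairs on the two chlorines should blunt the Lewis acidity of boron and raise the barrier above that of a bare boryl group, though the shift should stay accessible. It reasoned that the trifluoromethoxy group should stabilise partial negative charge at C4 and encourage bond formation at that end. The forecaster expected the step to be mildly uphill, which should push the transition state toward the product. It argued that the symmetric geometry of the shift should still keep the two distances to boron close to each other. The forecaster expected the breaking B1-C2 to be stretched beyond a normal covalent length, with the forming B1-C4 slightly shorter than it. It concluded that the transition state would be central.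

The calculation now takes these questions one at a time, and the height comes first. Barriers are counted from the minimum at the reactant end of the path; unless something else is named they are given in electronic energy, in the gas phase, at ωB97X-D/def2-SVP//B3LYP-D3(BJ)/def2-SVP. For this step the calculation gives a barrier in electronic energy above the minimum at the reactant end of the path at ωB97X-D/def2-SVP//B3LYP-D3(BJ)/def2-SVP in the gas phase that comes to 25.7 kcal/mol. The blind forecast of 22.0 kcal/mol for the barrier in electronic energy above the minimum at the reactant end of the path at ωB97X-D/def2-SVP//B3LYP-D3(BJ)/def2-SVP in the gas phase came out 3.7 kcal/mol too low.

The distances come next, beginning at the carbon that gains boron. On the product side the optimised structure has B1-C4 at 1.59 Å at the product end of the path. At the saddle point the geometry has B1-C4 at 1.77 Å at the transition state. The forecast of 2.08 Å for B1-C4 came out 0.31 Å too long. The bond that boron gives up starts from the reactant, whose optimised geometry has B1-C2 at 1.57 Å at the reactant end of the path. The saddle point then has B1-C2 at 1.86 Å at the transition state. The forecast of 2.12 Å for B1-C2 came out 0.26 Å too long. Set side by side, B1-C2 at the transition state, 1.86 Å, is longer than B1-C4, 1.77 Å.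

What remains is how far each bond has come on its way from one end of the path to the other. Charges are IAO charges and bond orders are Wiberg bond orders in the IAO basis, at B3LYP-D3(BJ)/def2-SVP. The two bonds to boron show a bond order of 0.62 for B1-C4 at the transition state and a bond order of 0.55 for B1-C2. In the carbon chain the saddle point carries a bond order of 1.33 for C2-C5 and a bond order of 1.19 for C5-C4. Counted between the two ends of the path, B1-C4 has made 65% of its change in bond order, and B1-C2 has made 45% of its change in bond order. On average the two forming and breaking bonds stand at 55% of their change in bond order. At the transition state, B1-C4 is further along than B1-C2. Along the path the bonds change in one stage. As for the look of the transition state, the blind forecast that the transition state would be central holds: the transition state is central.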